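`COC(=O)C[C:1]#[C:3][CH2:8][O:7][S@:6](C)=O`

Look at what sits around the reacting atoms. C1 carries a methylene group that bears the methyl ester, and it is triple-bonded to C3. C3 holds C8, a methylene group joined to O7. O7 is bound to S6, and S6 carries a methyl group and a second oxygen. Here is the step as drawn: `COC(=O)C[C:1]#[C:3][CH2:8][O:7][S@:6](C)=O>>COC(=O)C[C:1](=[C:3]=[CH2:8])[S@@:6](C)(=O)=[O:7]`. As drawn, from left to right, this step is a [2,3] rearrangement of a propargyl sulfinate to an allenyl sulfone. What changes? The new bond C1-S6 forms and C8-O7 breaks, while C3-C8 and O7-S6 each rise to a double bond and the triple bond C1-C3 becomes a double bond. At the transition state, S6, O7, C8, C3 and C1 form a ring of five atoms.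

How high should the barrier be? The forecaster reasoned that electrons would move around the ring in one pass. It assumed that no charged intermediate would be needed. The forecaster judged the ester-bearing methylene on C1 to act as an ordinary alkyl group. It thought the main cost would be an alkyne bending toward an allene, and that good overlap of the sulfur lone pair with the alkyne would partly offset it. What about the energy of the whole step? The forecaster reasoned that a sulfone should lie beneath a sulfinate ester by a large margin. It expected the allene to claw back some of that against the isomeric internal alkyne, so it expected a clearly downhill step.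

Now to the energies: what follows is electronic energy at ωB97M-V/def2-TZVP on geometries from B3LYP-D3(BJ)/def2-SVP in the gas phase wherever nothing else is named, with each barrier counted from the reactant at its lowest located minimum. How high is the saddle point, then? The calculation gives a barrier in electronic energy above the reactant at its lowest located minimum at ωB97M-V/def2-TZVP//B3LYP-D3(BJ)/def2-SVP in the gas phase that comes to 27.3 kcal/mol. The blind forecast of 26.0 kcal/mol for the barrier in electronic energy above the reactant at its lowest located minimum at ωB97M-V/def2-TZVP//B3LYP-D3(BJ)/def2-SVP in the gas phase lies 1.3 kcal/mol under the calculated value and counts as a hit.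

From where do you count? The path has a starting point of its own, and there you find a barrier in electronic energy above the minimum at the reactant end of the path at ωB97M-V/def2-TZVP//B3LYP-D3(BJ)/def2-SVP in the gas phase that comes to 25.1 kcal/mol.

What happens when you change the level on the same geometries? The barrier in electronic energy above the reactant at its lowest located minimum in the gas phase, always with the saddle point and the minima on both sides as optimised at B3LYP-D3(BJ)/def2-SVP, comes to 33.1 kcal/mol at B3LYP-D3(BJ)/def2-SVP, 35.4 kcal/mol at M06-2X/6-311+G(d,p), 34.8 kcal/mol at M06-2X/6-31G(d) and 27.3 kcal/mol at ωB97M-V/def2-TZVP. Going from B3LYP-D3(BJ)/def2-SVP to M06-2X/6-311+G(d,p)//B3LYP-D3(BJ)/def2-SVP, in electronic energy in the gas phase, raises the barrier, counted from the reactant at its lowest located minimum, by 2.3 kcal/mol. Likewise, going from B3LYP-D3(BJ)/def2-SVP to M06-2X/6-31G(d)//B3LYP-D3(BJ)/def2-SVP, in electronic energy in the gas phase, raises the barrier, counted from the reactant at its lowest located minimum, by 1.7 kcal/mol.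

Where does the step lead? The calculation reports a reaction energy in electronic energy between the separate, relaxed molecules of the two sides at ωB97M-V/def2-TZVP//B3LYP-D3(BJ)/def2-SVP in the gas phase that comes to -14.0 kcal/mol. The blind forecast of -22.0 kcal/mol for the reaction energy in electronic energy between the separate, relaxed molecules of the two sides at ωB97M-V/def2-TZVP//B3LYP-D3(BJ)/def2-SVP in the gas phase lies 8.0 kcal/mol under the calculated value. The path has a reaction energy in electronic energy between the minima at the two ends of the path at ωB97M-V/def2-TZVP//B3LYP-D3(BJ)/def2-SVP in the gas phase that comes to -13.7 kcal/mol. It also has a reaction energy in electronic energy between the minima at the two ends of the path at B3LYP-D3(BJ)/def2-SVP in the gas phase that comes to -1.4 kcal/mol.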